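`COC(OC)[C:3](=[C:10]=[O:6])[C:1](C)=[O:4].C[C:9]#[CH:8]>>COC(OC)[c:3]1[c:10](=[O:6])[cH:8][c:9](C)[o:4][c:1]1C`

`CC(C)C[C:3]([C:1](C)=[O:4])=[C:10]=[O:6].C[C:9]#[CH:8]>>CC(C)C[c:3]1[c:1](C)[o:4][c:9](C)[cH:8][c:10]1=[O:6]`

Taken from left to right as drawn, each of the two reactions is a [4+2] cycloaddition of an alpha-oxoketene with an alkyne to a 4H-pyran-4-one.

The dimethoxymethyl member and the isobutyl member differ in one place: the group on C3. In the dimethoxymethyl member, C3 carries a carbon bearing two methoxy groups; in the isobutyl member, it carries a methylene joined to an isopropyl end. The left-hand side of each reaction holds two molecules, the alpha-oxoketene and propyne. In the alpha-oxoketene, C3 is double-bonded to C10, C10 is double-bonded to O6, and C3 also bears C1, an acetyl carbon double-bonded to O4. In propyne, a triple bond joins C9, which carries the methyl group, to C8, which carries the hydrogen. The right-hand side of each reaction holds one molecule with a six-membered ring. That ring runs through C3, C10, C8, C9, O4 and C1. The new bonds are O4-C9 and C10-C8, and no bond is lost outright. C3-C10 drops to a single bond, C1-C3 rises to a double bond, O4-C1 drops to a single bond, and C9-C8 drops to a double bond. The changed group sits on C3 on both sides. C3 has two of these changing bonds and stands next to C10, one end of a new bond.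

One definition serves both members: right-hand side less left-hand side, taken between the separate, relaxed molecules of the two sides; the reaction energies compared come from the single level B3LYP-D3(BJ)/def2-SVP, for the gas phase; structures are not part of the comparison: reactants and products are those of B3LYP-D3(BJ)/def2-SVP, and so are the harmonic frequencies; lower means further towards the negative; at 1.0 kcal/mol or less apart, two reaction energies are too close to call; the conditions behind a free energy are an ideal gas at 1 atm for each molecule, and 298.15 K; a product that is one molecule has less free motion than the two reactants had, and only the free energy counts that loss of entropy.

The reaction energies in electronic energy are -65.2 kcal/mol (the dimethoxymethyl member) and -64.9 kcal/mol (the isobutyl member), 0.3 kcal/mol from each other: no lower member is named.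

In free energy the dimethoxymethyl member shows a reaction energy of -46.3 kcal/mol, the isobutyl member one of -45.2 kcal/mol; the dimethoxymethyl member's reaction energy is the lower of the two, by 1.1 kcal/mol.

Subtracting the dimethoxymethyl member's reaction energy from the isobutyl member's gives the energy of a formal exchange: the isobutyl member's reaction forwards, the dimethoxymethyl member's backwards.

Between electronic energy and free energy the shifts in reaction energy are +18.9 kcal/mol for the dimethoxymethyl member, +19.7 kcal/mol for the isobutyl member; the difference was +0.3 kcal/mol and becomes +1.1 kcal/mol: a change of 0.8 kcal/mol.

For 333 counted pairs from 229 reactions of the class, a pair's difference changes by a median of 0.5 kcal/mol, against 18.8 kcal/mol for a reaction energy alone, both as sizes; in eight pairs out of ten the change is 1.1 kcal/mol or less; ranking is possible in electronic energy for 217 pairs: in free energy the ranking comes out the same in 201, opposite in none, too close to call in 16; the pairs counted for the class include this pair.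

Given a further pair from this class, estimate the difference in free energy by the one in electronic energy; eight times out of ten the two lie within 1.1 kcal/mol; the lower member stays the lower in 201 of 217 pairs that can be ranked; for a single reaction energy the median shift is 18.8 kcal/mol: at least twice a difference's 0.5 kcal/mol; agreement between the two settings is counted; the accuracy of the harmonic treatment is a separate matter.

Held against that rule, this pair's difference changes by 0.8 kcal/mol, within the rule's 1.1 kcal/mol; no ranking can be given in electronic energy; in free energy the dimethoxymethyl member is the lower.

How often such an estimate holds was counted on some computed cases of the class; for further cases it may hold less often.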